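`C1[N:9]([CH:8]=[O:6])[C@H:12]1[CH3:4]>>C(/[N:9]=[CH:8]\[OH:6])[CH:12]=[CH2:4]` is the first reaction, `C[C:3](C)=[N:14][C:13](N)=[CH2:10]>>C[C:3]1(C)[N:14]=[C:13](N)[CH2:10]1` the second reaction. How near to each other do the barriers lie for the opening of a formyl-substituted aziridine with a hydrogen shift from carbon to oxygen and for the closure of a four-membered ring from an open chain with two double bonds, at the electronic end of the series and at the free-energy end?

The drawings are taken in turn, and the account keeps to what they show. The reactant of the first reaction, `C1[N:9]([CH:8]=[O:6])[C@H:12]1[CH3:4]`, is a ring of three atoms, two carbons and one nitrogen. The nitrogen N9 bears a formyl group, made of the carbon C8 and the oxygen O6, which are drawn with a double bond between them. The ring carbon C12 bears a methyl group whose carbon is C4, and H4 is one of the three hydrogens on it. The other ring carbon is an unlabelled methylene group, and it stays bonded to N9 and to C12 from start to end. Two bonds break and one forms. C4-H4 breaks and O6-H4 forms, which carries the hydrogen from the methyl carbon to the formyl oxygen. C12-N9 breaks, and the three-membered ring is open. Three other bonds change their drawn order. C4-C12 rises to a double bond, N9-C8 rises to a double bond, and C8-O6 drops to a single bond. The product `C(/[N:9]=[CH:8]\[OH:6])[CH:12]=[CH2:4]` is an open chain: a vinyl group at one end, a methylene link, then an imine nitrogen, and a carbon that bears a hydroxyl group. C12 is drawn as a stereocentre at the start and is an alkene carbon at the end. New at the end are a bond from oxygen to hydrogen, a carbon-carbon double bond and a carbon-nitrogen double bond; gone are the ring, the carbonyl group and the methyl group. At the saddle point the reacting atoms O6, C8, N9, C12, C4 and H4 form a ring of six atoms.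

The reactant of the second reaction, `C[C:3](C)=[N:14][C:13](N)=[CH2:10]`, is an open chain throughout. Its centre is the nitrogen N14. On one side N14 is doubly bonded to C3, which carries two methyl groups; on the other side it is singly bonded to C13, which carries an amino group and a double bond to the methylene carbon C10. One bond forms and none breaks. C3-C10 forms between the two ends of the four-atom chain, and a ring closes. C13-C10 drops to a single bond, C13-N14 rises to a double bond, and C3-N14 drops to a single bond. The product `C[C:3]1(C)[N:14]=[C:13](N)[CH2:10]1` is a ring of four atoms, C3, N14, C13 and C10, with one double bond inside it; the two methyl groups remain on C3 and the amino group on C13. At the saddle point the reacting atoms form a ring of four atoms.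

Read off the drawings, the two cases share several features. Each starts from a single molecule that contains nitrogen, each ends with a carbon-nitrogen double bond where a single bond was drawn at the start, and each passes through a cyclic array of reacting atoms. They also part in many respects. The first reaction opens a ring and the second reaction closes one. The first reaction has an oxygen atom, the second reaction a second nitrogen in its place. The cyclic arrays count six atoms and four atoms. In the aziridine a hydrogen changes its partner, while in the open chain every hydrogen keeps the atom it started on. On the point of hydrogen and of the count of molecules, one or more of the bonds that form or break in the first reaction end at a hydrogen atom, in the second reaction none does; both start from one molecule and end as one.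

The level is ωB97M-V/def2-TZVP on geometries from B3LYP-D3(BJ)/def2-SVP in the gas phase throughout; each barrier is counted from the minimum at the reactant end of the path. Zero-point and thermal terms come from a frequency calculation at B3LYP-D3(BJ)/def2-SVP, at 298.15 K. From electronic energy to free energy, the first reaction's barrier in kcal/mol reads 36.7 (electronic energy), 33.8 (zero-point energy added), 33.2 (enthalpy), 34.7 (free energy, harmonic, 1 atm), 34.6 (free energy, low modes after Grimme, 1 M). For the second reaction, in kcal/mol: 35.8 in electronic energy, 35.0 with zero-point energy, 34.6 as an enthalpy, 35.6 as a free energy (harmonic, 1 atm), 35.6 as a free energy (low modes after Grimme, 1 M). A move of the standard state from 1 atm to 1 M changes neither free-energy barrier: one species goes in and one saddle point comes out in each reaction. The low modes' treatment after Grimme moves the first reaction's barrier by about -0.1 and the second's by about -0.1 kcal/mol in the last step, apart from the standard state.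

For the ring opening with its hydrogen shift and the ring closure of the open chain, the two barriers lie within 1.0 kcal/mol of each other at both ends of the series, in electronic energy and in free energy (low modes after Grimme, 1 M). Against other hydrogen shifts of its kind, the first reaction's zero-point step, -2.9 kcal/mol, lies at the last tenth of the 345 reactions from one molecule, where a hydrogen goes from carbon to oxygen: median -4.1, first and last tenth -5.2 and -2.9 kcal/mol. Among closures of four-membered rings, -0.8 kcal/mol is the second reaction's zero-point step; the 2,894 reactions from one molecule with no hydrogen among the atoms whose bonds form or break, whose changing bonds close a ring of four, have a median of -1.9, with the first tenth at -3.3 and the last at -0.8 kcal/mol: it lies just at the last. Taking the hydrogen shift and the ring closure side by side, zero-point energy shifts the first reaction's barrier by -2.9 and the second reaction's by -0.8 kcal/mol; 2.1 kcal/mol lies between the two steps, and the lower one is the first reaction's. Counted off the drawings, the aziridine has seven bonds to hydrogen and the open chain ten; above 2,500 cm-1 the first reaction has seven modes in the reactant and six at the saddle point, the second ten and ten; in both the first count equals the number of bonds to hydrogen atoms. C4-H4 breaks and O6-H4 forms on the way through the six-atom ring, and of the two zero-point steps the modes above 2,500 cm-1 give -4.3 in the first reaction and -0.1 kcal/mol in the second, 4.2 kcal/mol apart, the lower in the first reaction; all other modes together give +1.4 in the first and -0.7 kcal/mol in the second. Between a drawing with a hydrogen on the move and one with every hydrogen at rest, the zero-point step is the lower where a hydrogen is among the atoms whose bonds form or break, as in 79 of 100 pairs of this kind. The modes above 2,500 cm-1 are the stretches of the bonds to hydrogen; in the first reaction the hydrogen whose bond breaks has no such stretch at the saddle point, and that stretch's zero-point energy comes off the barrier.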